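The question: which bonds are made and broken in `CC[C@H]1[C@H]([N+](=O)[O-])[C@H:6]2[C:8](=O)[O:2][C@@H:1]1[CH:3]=[CH:5]2>>O=[C:8]=[O:2].CC[C@H]1[C@H]([N+](=O)[O-])[CH:6]=[CH:5][CH:3]=[CH:1]1`, and what stands on each side of the arrow?

C6-C8 and C1-O2 are the two bonds that have to break, and the bonds to be made are multiple bonds between atoms already joined. The step drawn here, read from left to right, is a retro-Diels-Alder loss of carbon dioxide from the bicyclic adduct of a 2-pyrone and an alkene.

The reactant `CC[C@H]1[C@H]([N+](=O)[O-])[C@@H:6]2[CH:5]=[CH:3][C@H:1]1[O:2][C:8]2=O` is a bridged lactone: C6 and C1 are the bridgeheads, and three bridges of two atoms each run between them. One bridge is the ester unit of C8 and O2, with C8 also carrying its carbonyl oxygen. Another is the alkene of C5 and C3, with C5 bonded to C6 and C3 bonded to C1. The remaining bridge is a pair of saturated carbons, one bearing a nitro group and one an ethyl group. C6 carries a hydrogen and is bonded to the nitro-bearing carbon; C1 carries a hydrogen and is bonded to the ethyl-bearing carbon. The product side holds two separate molecules. One is carbon dioxide `O=[C:8]=[O:2]`, made up of C8, O2 and the carbonyl oxygen, in which O2-C8 rises to a double bond. The other is the cyclohexadiene `CC[C@@H]1[CH:1]=[CH:3][CH:5]=[CH:6][C@H]1[N+](=O)[O-]`, with a ring of six carbons. In that ring C6-C5 rises to a double bond, C3-C1 rises to a double bond, and C5-C3 drops to a single bond.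

Only the level of the energy changes: the geometries are those of B3LYP-D3(BJ)/def2-SVP; the comparison is of electronic energies in the gas phase; a reaction energy is the difference between the separate, relaxed molecules of the two sides. At M06-2X/def2-TZVP this step's reaction energy is -3.3 kcal/mol; at ωB97M-V/def2-TZVP it is -1.5 kcal/mol, a shift of +1.8 kcal/mol. For this class (384 counted steps), shifts run from +1.4 kcal/mol to +2.4 kcal/mol in eight cases of ten, with a median of +1.8 kcal/mol; this step is among those counted and lies inside that span. For a further step in this class, add 1.8 kcal/mol to its reaction energy at M06-2X/def2-TZVP to estimate the one at ωB97M-V/def2-TZVP, usually to within 0.6 kcal/mol, as far as that span reaches from the median; what the margin covers is the shift's spread among the counted steps, not the error of either level. Worked on this step, -3.3 kcal/mol plus 1.8 kcal/mol makes -1.5 kcal/mol: the value at ωB97M-V/def2-TZVP, to the tenth.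

How often such an estimate holds was counted on some computed cases of the class; for further cases it may hold less often.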